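How does the alkyne end up on the acid carbon in this step, and how high is its barrier?

Start with the drawing: `C#[C:8][CH:5](C[C:3](O)=[O:2])[NH2:7]>>[H]/[N:7]=[CH:5]/C[C:3](O)([OH:2])[C:8]#C`. On the left, C5 is a saturated carbon bearing one hydrogen, the amino nitrogen N7, the alkyne carbon C8 and a methylene group. C8 is the inner carbon of a terminal alkyne. The methylene group links C5 to C3, the carbon of the carboxylic acid, which holds the doubly bonded O2 and a hydroxyl group. H7 is one of the two hydrogens on N7. A carbon-carbon bond forms, a hydrogen-oxygen bond forms, a carbon-carbon bond breaks, a hydrogen-nitrogen bond breaks, a carbon-nitrogen single bond becomes a double bond and a carbon-oxygen double bond becomes a single bond: this step and the other members of its class, steps that start from one molecule, taken from a public data set and computed anew, share this pattern of bonds. For the class it counts which bonds change and which of them share an atom, nothing else in the molecule; no member has more than 10 non-hydrogen atoms.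

In this molecule, C8 leaves C5 and binds to C3: the C3-C8 bond forms and the C5-C8 bond breaks. H7 passes from N7 to O2: the O2-H7 bond forms and the N7-H7 bond breaks. C5-N7 rises to a double bond, and C3-O2 drops to a single bond. At the saddle point the reacting atoms form a ring of six atoms, running C3, O2, H7, N7, C5, C8. The product, `[H]/[N:7]=[CH:5]/C[C:3](O)([OH:2])[C:8]#C`, has an imine at one end, where C5 bears one hydrogen and the methylene group and N7 bears its remaining hydrogen. At the other end, C3 now bears two hydroxyl groups, the alkyne and the methylene group.

Measured from the minimum at the reactant end of the path, the two barriers share one level, B3LYP-D3(BJ)/def2-SVP, which also gave geometries and harmonic frequencies; the gas counts as ideal, 1 atm, 298.15 K; in this class one molecule passes through the saddle point. The Gibbs free energy of activation is the electronic barrier plus the changes in zero-point energy and thermal enthalpy, plus the entropy term, which is minus the temperature times the change in entropy. For this step the calculation gives 67.0 kcal/mol in electronic energy and 64.4 kcal/mol in free energy: its correction is -2.6 kcal/mol. 53 steps counted for the class: a median correction of -2.5 kcal/mol, four in five between -3.8 kcal/mol and -1.2 kcal/mol; this step's correction lies inside that range. On a further step of the class take 2.5 kcal/mol off the electronic barrier and keep a margin of 1.3 kcal/mol: that held in at least four of five counted steps. Here: 64.5 kcal/mol with the median correction, 64.4 kcal/mol by the calculation: 0.1 kcal/mol apart, inside the margin.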